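Bonds to make and break in `C[Si-:7](C)[S@@H+:4]Cc1ccccc1F>>C[SiH:7](C)[S:4]Cc1ccccc1F`: Si7-H4 forms and S4-H4 breaks. As drawn, from left to right, this step is a shift of a hydrogen from sulfur to silicon in the Lewis adduct of a silylene with a single thiol molecule, the second half of the insertion into the S-H bond, computed in the gas phase. The reactant as drawn has a formal negative charge on Si7 and a formal positive charge on S4, and the molecule as a whole is neutral. Si7 has three bonds: two to methyl groups and one to S4. S4 also has three: to Si7, to H4 and to a benzylic methylene carbon. That methylene carbon is attached to a six-membered benzene ring, and the ring carbon next to the point of attachment bears a fluorine atom. H4 changes partner between two atoms that are already directly bonded to each other. The product carries no formal charges: Si7 now bears the former H4 as its new fourth substituent, and S4 has two bonds, one to Si7 and one to the methylene carbon. Both barriers are electronic energies in the gas phase, counted from the reactant at its lowest located minimum, on geometries from B3LYP-D3(BJ)/def2-SVP. 9.6 kcal/mol at B3LYP/def2-SVP, 10.7 kcal/mol at B3LYP-D3(BJ)/def2-SVP: this step's barrier moves by +1.1 kcal/mol between the two. Computed alike, 141 steps of its class show a median move of +0.7 kcal/mol; eight of ten are found in the span from -0.7 kcal/mol to +2.0 kcal/mol: this step lies inside that span. The median move of the class, +0.7 kcal/mol, falls short of the allowance in size, so the allowance weighs more; for a next step computed alike expect the barrier at B3LYP-D3(BJ)/def2-SVP within 1.4 kcal/mol of its barrier at B3LYP/def2-SVP plus the class's median: in eight of ten cases or more a counted step stayed within the allowance. 1.1 kcal/mol is this step's miss with nothing added, 0.4 kcal/mol its miss with the median added (9.6 kcal/mol gives 10.3 kcal/mol, against 10.7 kcal/mol at B3LYP-D3(BJ)/def2-SVP); the second is within the allowance. This step belongs to the 141 steps counted.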